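`CCO/[CH:8]=[CH:1]\[CH2:7][O:6][C:2]#[N:5]>>CCO[C@@H:8]([CH:1]=[CH2:7])[N:5]=[C:2]=[O:6]`

`C1CCC(/[CH:8]=[CH:1]\[CH2:7][O:6][C:2]#[N:5])C1>>C1CCC([C@@H:8]([N:5]=[C:2]=[O:6])[CH:1]=[CH2:7])C1`

Read from left to right, both reactions drawn here are of one class: each is a [3,3]-sigmatropic rearrangement of an allylic cyanate or thiocyanate to an isocyanate or isothiocyanate.

Both reactions share one reacting chain of six atoms: C8, C1, C7, O6, C2 and N5. In the ethoxy member and in the cyclopentyl member alike, the reactant is an allylic cyanate. C8 and C1 are joined by a double bond, C1 is joined to the methylene carbon C7, C7 carries O6, and O6 carries the cyano group, with C2 triple-bonded to N5. In both, the bond N5-C8 forms and the bond O6-C7 breaks. Along the same chain, C1-C8 drops to a single bond, C7-C1 rises to a double bond, C2-O6 rises to a double bond, and N5-C2 is drawn as a double bond in the product. The one group that differs is the substituent on C8: an ethoxy group, bound through its oxygen, in the ethoxy member, and a cyclopentyl group, a saturated ring of five carbons bound through a ring carbon, in the cyclopentyl member. This group sits directly on an atom that gains a bond. Each product is an isocyanate in which C8 carries N5, that substituent, a hydrogen and a vinyl group made up of C1 and C7.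

One set of geometries, from the gas phase, serves both media; all barriers here are electronic energies from one level, B3LYP-D3(BJ)/def2-SVP; either member's barrier starts from the reactant at its lowest located minimum; gaps of 1.0 kcal/mol or less are left uncalled.

In the gas phase the barrier is 9.8 kcal/mol for the ethoxy member and 15.0 kcal/mol for the cyclopentyl member, a gap of 5.2 kcal/mol with the ethoxy member as the lower.

For the ethoxy member the barrier in a conductor-like polarizable continuum model of toluene is 8.2 kcal/mol, for the cyclopentyl member it is 13.9 kcal/mol: the two lie 5.7 kcal/mol apart, and the ethoxy member has the lower barrier.

Between the gas phase and the conductor-like model of toluene the two barriers move by -1.6 kcal/mol (the ethoxy member) and -1.1 kcal/mol (the cyclopentyl member); the gap between the two, counted as the cyclopentyl member's barrier less the ethoxy member's, changes from +5.2 kcal/mol to +5.7 kcal/mol, by 0.5 kcal/mol.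

With 206 pairs of 148 reactions of this class counted, a gap moves by 0.4 kcal/mol in the median where a barrier moves by 0.6 kcal/mol (sizes alone), and by 1.1 kcal/mol or less in eight pairs of ten; counted over the 141 pairs whose gap is called in the gas phase: the same order in the conductor-like model of toluene in 137, the other order in none, too close to call in 4; the count holds this pair too.

Turning to a further pair of the class, what the gap is in the gas phase serves as the estimate in the conductor-like model of toluene, and 1.1 kcal/mol is what eight of ten keep within; a barrier by itself moves by 0.6 kcal/mol in the median, more than a gap (0.4 kcal/mol) but less than twice as far; the 1.1 kcal/mol comes from the spread of the gaps' moves and holds nothing of the error of the continuum model.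

Worked on this pair: a move of 0.5 kcal/mol, within the 1.1 kcal/mol that eight of ten keep; and the order stands: the lower barrier is the ethoxy member's in the gas phase and in the conductor-like model of toluene.

How often such an estimate holds was counted on some computed cases of the class; for further cases it may hold less often.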